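At the reactant end of the path lie two partners, and the reaction as drawn is `CC(=O)[CH:2]=[N+:4]=[N-:3].CC(C)[C:9]#[C:1]C>>CC(=O)[C@@H:2]1[N:4]=[N:3][C:9](C(C)C)=[C:1]1C`. As drawn, from left to right, this step is a 1,3-dipolar cycloaddition of a diazo compound to an alkyne.

The diazo partner holds a chain of three atoms. C2 carries a hydrogen and an acetyl group and is doubly bonded to N4, which bears the formal positive charge; N4 is doubly bonded to the terminal N3, which bears the formal negative charge. The alkyne has its triple bond between C1 and C9, with an isopropyl group on C9 and a methyl group on C1. Neither partner contains a ring.

The drawn product joins C2 to C1 and N3 to C9, so a ring of five atoms closes: C2, N4, N3, C9 and C1. Two bonds form, C2-C1 and N3-C9. The isopropyl group stays on C9 and the methyl group on C1, so N3 ends up bonded to the carbon bearing the isopropyl group, and C2 to the carbon bearing the methyl group. C2-N4 drops to a single bond, C1-C9 is drawn as a double bond in the ring, and N4-N3 is drawn double on both sides. The acetyl group is drawn alike on both sides, and the product carries no formal charges.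

Energies and bond orders enter from here on. The level is B3LYP-D3(BJ)/def2-SVP in the gas phase, the energies are given in electronic energy and a barrier is counted from the complex of the two partners, unless something else is named. By bond order is meant the Wiberg bond order in the IAO basis, by charge the IAO charge.

The pairs to look at are C2 with C1 and N3 with C9. Once 1% of the stretch of the path in which the bonds change lies behind, the electronic energy at B3LYP-D3(BJ)/def2-SVP in the gas phase has come to 14.2 kcal/mol above the complex of the two partners; C2-C1 measures 2.66 Å (bond order 0.05), N3-C9 measures 2.53 Å (0.06).

Where does the transition state lie? 34% of the stretch of the path in which the bonds change lies before the transition state. How high does it stand? The calculation finds a barrier of 22.8 kcal/mol in electronic energy above the complex of the two partners at B3LYP-D3(BJ)/def2-SVP in the gas phase. Beside it stands a barrier of 25.5 kcal/mol in electronic energy above the complex of the two partners at ωB97M-V/def2-TZVP//B3LYP-D3(BJ)/def2-SVP in the gas phase.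

How far have the two forming bonds come at this point? At the transition state the two forming bonds stand, on average, at 28% of their change in bond order; under 40% counts as early and over 60% as late, so it is early; the per cent of the stretch measures something else, the place on the way. The reacting atoms there form a ring of five atoms, and the shape is s-trans: the non-reacting carbonyl group on C2 has its oxygen on the side of its bond to C2 away from the double bond C2-N4. The path has a single stage.

On the other side of the transition state, the bonds to read are again C2-C1 and N3-C9. Once 76% of the stretch of the path in which the bonds change lies behind, the electronic energy at B3LYP-D3(BJ)/def2-SVP in the gas phase has come to 4.5 kcal/mol below the complex of the two partners; C2-C1 measures 1.78 Å (bond order 0.82), N3-C9 measures 1.79 Å (0.80).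

The path goes on beyond the point at 76% of that stretch: the energy there is still 33.3 kcal/mol above the minimum at the product end of the path. For the step as drawn, the calculation gives a reaction energy of -37.8 kcal/mol in electronic energy between the minima at the two ends of the path at B3LYP-D3(BJ)/def2-SVP in the gas phase.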